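Notes to self on the double hydrogen transfer `O[C:4](O)=[CH2:6].C[CH2:8][CH3:9]>>C[CH:8]=[CH2:9].O[CH:4](O)[CH3:6]`, written so that I can rerun the reasoning later.

The forecaster pictured one smooth step in which two hydrogens on neighbouring carbons would cross to the two ends of a carbon-carbon double bond. No intermediate of any kind was expected. The forecaster reasoned that making an alkene out of an alkane should cost roughly what saturating the other double bond would give back. The forecaster concluded that there would be no real driving force, so the transition state should sit in the middle of the path. For the height of the barrier the forecaster argued that the carbon-hydrogen bonds of an alkane would be strong and unpolarised. It reasoned that the intrinsic cost of such a transfer should therefore be very high. Two things were expected to soften this a little. The forecaster thought that the hydrogen on the secondary carbon would sit on the weaker bond and could travel like a hydride toward the carbon that carries the two hydroxyl groups. The forecaster pictured the other hydrogen as proton-like, and it expected that one to trail slightly on its way from the primary carbon to the terminal methylene carbon. From this the forecaster inferred that both breaking bonds would be clearly stretched, and that the one at the primary carbon should be the more stretched of the two.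

Now the bookkeeping from the drawn structures. Partner A is `C[CH2:8][CH3:9]`, which bears H8, H9, C8 and C9, and partner B is `[CH2:6]=[C:4](O)O`, which bears C4 and C6. C8-H8 breaks and C9-H9 breaks, while H8-C4 forms and H9-C6 forms. As drawn, C8-C9 rises to a double bond and C4-C6 drops to a single bond. The products are `C=CC` and `CC(O)O`. The reacting atoms close a ring of six atoms at the transition state.

Geometry comes next, starting with the secondary carbon. The optimised reactant has C8-H8 at 1.10 Å at the reactant end of the path, and the saddle point has C8-H8 at 1.33 Å at the transition state. For this bond, the forecast of 1.40 Å for C8-H8 was 0.07 Å too long, which counts as a hit. At the primary carbon the path starts with C9-H9 at 1.10 Å at the reactant end of the path and reaches C9-H9 at 1.40 Å at the transition state. The forecast of 1.45 Å for C9-H9 was 0.05 Å too long, which counts as a hit. For the two breaking bonds side by side, C8-H8 at the transition state, 1.33 Å, is shorter than C9-H9, 1.40 Å. On the forming side, H8-C4 at the transition state, 1.38 Å, and H9-C6, 1.37 Å, are about the same.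

How far along is all this in terms of bonding? A convention to keep in mind: by bond order is meant the Wiberg bond order in the IAO basis, by charge the IAO charge, at B3LYP-D3(BJ)/def2-SVP. In the calculation the bond order of C8-H8 at the transition state, 0.50, and that of C9-H9, 0.46, are about the same, and the bond order of H8-C4 at the transition state, 0.43, is smaller than that of H9-C6, 0.49. So the guess that H9 would trail slightly did not hold: at the transition state it is, if anything, a little ahead of H8. The two carbon-carbon bonds show a C8-C9 bond order of 1.32 at the transition state and a C4-C6 bond order of 1.28. Over the whole ring, the four forming and breaking bonds have made 49% of their change in bond order on average. Along the computed path along the path H9-C6 and H8-C4 change together, and the path has a single stage. On where the saddle point sits, the blind forecast that the transition state would be central holds: this is a central transition state.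

Last the energies, with the convention stated once: barriers are counted from the separated molecules; unless something else is named they are given in electronic energy, in the gas phase, at M06-2X/def2-TZVP//B3LYP-D3(BJ)/def2-SVP. The two sides of the reaction are separated by a reaction energy of 3.0 kcal/mol in electronic energy between the separate, relaxed molecules of the two sides at M06-2X/def2-TZVP//B3LYP-D3(BJ)/def2-SVP in the gas phase. To see what the climb is made of, I split it at the geometry level: the 51.6 kcal/mol of electronic energy to distort partner A, the 25.9 kcal/mol of electronic energy to distort partner B and the electronic interaction energy of -25.7 kcal/mol between them add up to the barrier of 51.8 kcal/mol in electronic energy above the separated molecules at B3LYP-D3(BJ)/def2-SVP in the gas phase. The number to remember for this step is a barrier in electronic energy above the separated molecules at M06-2X/def2-TZVP//B3LYP-D3(BJ)/def2-SVP in the gas phase that comes to 59.4 kcal/mol. Against that value, the blind forecast of 55.0 kcal/mol for the barrier in electronic energy above the separated molecules at M06-2X/def2-TZVP//B3LYP-D3(BJ)/def2-SVP in the gas phase was 4.4 kcal/mol too low.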